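Notes to self on the boat rearrangement of `C=CCCC(=C)N(C)C(C)=O`. What the forecaster could see: the drawn structures, the list of bonds that change, and the information that the six reacting atoms close up into a ring of boat shape. What it could not see: any energy, any length, any bond order.

The structures first, labelled: `CC(=O)N(C)[C:8]([CH2:5][CH2:7][CH:3]=[CH2:9])=[CH2:4]>>CC(=O)N(C)[C:8](=[CH2:5])[CH2:4][CH2:9][CH:3]=[CH2:7]`. C9-C4 forms between the two methylene ends. C7-C5 breaks in the middle of the chain. C3-C7 rises to a double bond and so does C5-C8. C9-C3 drops to a single bond and so does C8-C4. The nitrogen, with its methyl and acetyl groups, stays on C8 throughout, and C8 is bonded to both C5 and C4. Written without labels, reactant and product are the same molecule.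

Now the forecast. The forecaster reasoned that the amide nitrogen on C8 would support radical or cationic character growing at that carbon, though the carbonyl group should weaken this donation. It expected such a group to pull the transition state toward a more bonded geometry and to bring the barrier below that of the bare diene. Against this, the forecaster argued that a boat would pay for the eclipsing of its two allyl fragments and for repulsion between their central carbons, so that it should lie above a chair. The barrier it guessed was a balance of that penalty against the help expected from the nitrogen. On geometry, the forecaster reasoned that reactant and product are identical and that the group on C8 sits evenly between C5 and C4, so the two partial bonds should come out almost equal in length. It thought that a boat would be slightly looser than a chair, but it expected the nitrogen group to tighten it again, with the breaking bond guessed marginally the longer of the two. For the same reason of symmetry, the forecaster expected a saddle point placed centrally between the two ends.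

On to the calculation, geometry before energy. For reference, the optimised end points have C7-C5 measuring 1.54 Å at the reactant end of the path and C9-C4 measuring 1.55 Å at the product end of the path. At the saddle point, the new bond shows up as C9-C4 measuring 2.15 Å at the transition state. For this distance, the forecast of 2.02 Å for C9-C4 was 0.13 Å too short, which counts as a hit. The bond in the chain appears as C7-C5 measuring 2.17 Å. The forecast of 2.08 Å for C7-C5 was 0.09 Å too short, which counts as a hit. Side by side: C9-C4 at the transition state, 2.15 Å, and C7-C5, 2.17 Å, are about the same.

Next question: how far has the bonding come at that point? Convention to remember: charges are IAO charges and bond orders are Wiberg bond orders in the IAO basis, at B3LYP-D3(BJ)/def2-SVP. The two partial bonds carry a bond order of 0.45 for C9-C4 at the transition state and a bond order of 0.43 for C7-C5. The four bonds of the allyl fragments: a bond order of 1.47 for C3-C7, a bond order of 1.40 for C5-C8 and a bond order of 1.44 for C9-C3, then a bond order of 1.39 for C8-C4. As progress, C9-C4 stands at 45% of its change in bond order, and C7-C5 stands at 57% of its change in bond order. In the computed path, on average the two forming and breaking bonds stand at 51% of their change in bond order, and along the path the bonds change in one stage. As to where the saddle point lies, the blind forecast that the transition state would be central holds: this is a central transition state.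

Last, the energies. Convention, once: unless something else is named, an energy here is an enthalpy at ωB97M-V/def2-TZVP on geometries from B3LYP-D3(BJ)/def2-SVP in the gas phase, and a barrier is counted from the minimum at the reactant end of the path. Between the two end conformers, the calculation finds a 1.3 kcal/mol reaction energy in enthalpy between the minima at the two ends of the path at ωB97M-V/def2-TZVP//B3LYP-D3(BJ)/def2-SVP in the gas phase. The climb to the boat comes out as a barrier in enthalpy above the minimum at the reactant end of the path at ωB97M-V/def2-TZVP//B3LYP-D3(BJ)/def2-SVP in the gas phase that comes to 43.2 kcal/mol. On that height, the blind forecast of 37.0 kcal/mol for the barrier in enthalpy above the minimum at the reactant end of the path at ωB97M-V/def2-TZVP//B3LYP-D3(BJ)/def2-SVP in the gas phase was 6.2 kcal/mol too low.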